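`O=[N+]([O-])[C@H:1]1[CH2:2][C:4](c2ccccc2)=[N:5]1>>O=[N+]([O-])/[CH:1]=[N:5]\[C:4](c1ccccc1)=[CH2:2]`

`CC(=O)[C@@H:1]1[CH2:2][C:4](c2ccccc2)=[N:5]1>>CC(=O)/[CH:1]=[N:5]\[C:4](c1ccccc1)=[CH2:2]`

As drawn, from left to right, either reaction is a four-electron ring opening of a 1-azetine.

Same in both: a four-membered ring of C1, C2, C4 and N5, with a double bond between C4 and N5 and a phenyl group on C4. C2 is a ring methylene. C1 carries one hydrogen and the varied group, and it is a stereocentre as drawn. The bond changes are shared as well. C2-C1 breaks, the one bond that breaks as drawn. N5-C1 rises to a double bond, C2-C4 rises to a double bond, and C4-N5 drops to a single bond. The ring is gone then, leaving an open chain that runs C2, C4, N5, C1.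

The one change is the group on C1. In the nitro member it is a nitro group, bound through its nitrogen, which has a formal plus charge, with a formal minus charge on one oxygen. In the acetyl member it is an acetyl group, bound through its carbonyl carbon. In both, the group sits directly on a reacting atom: C1 is an atom of C2-C1 and of N5-C1. Each product is an open-chain azadiene: C2 is a terminal methylene, C4 bears the phenyl group, and C1 bears its hydrogen and the varied group.

Each structure is optimised at B3LYP-D3(BJ)/def2-SVP, and the harmonic frequencies are computed on it at the same level; which barrier is the lower is said only for gaps over 1.0 kcal/mol; the level B3LYP-D3(BJ)/def2-SVP and the gas phase apply to every barrier here; either member's barrier starts from the reactant at its lowest located minimum; the free energies are for 298.15 K, each molecule taken as an ideal gas at 1 atm.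

In electronic energy the calculation gives 35.1 kcal/mol for the nitro member and 33.1 kcal/mol for the acetyl member; between the two lies a gap of 2.0 kcal/mol, the acetyl member being the lower.

The barriers in free energy are 33.8 kcal/mol for the nitro member and 31.7 kcal/mol for the acetyl member, a gap of 2.1 kcal/mol with the acetyl member as the lower.

The barriers move by -1.3 kcal/mol for the nitro member and by -1.4 kcal/mol for the acetyl member between electronic energy and free energy: the gap (the acetyl member's barrier less the nitro member's) goes from -2.0 kcal/mol to -2.1 kcal/mol and so moves by 0.1 kcal/mol.

With 399 pairs of 336 reactions of this class counted, a single barrier moves by a median of 1.6 kcal/mol, the gap of a pair by a median of 0.3 kcal/mol, signs left aside; eight of ten gaps stay within 0.7 kcal/mol; 266 of the pairs have a gap that is called in electronic energy: in free energy the order is kept in 251 of these, turned round in none and too close to call in 15; this pair is among those counted.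

Where a further pair of the class comes in, the estimate of the gap in free energy is the gap in electronic energy, to within 0.7 kcal/mol in eight cases of ten; a barrier by itself moves by 1.6 kcal/mol in the median, at least twice as far as a gap (0.3 kcal/mol); the 0.7 kcal/mol comes from the spread of the gaps' moves and says nothing of the error of the harmonic treatment.

This pair's gap moves by 0.1 kcal/mol, within the allowance of 0.7 kcal/mol; the pair's order holds: the acetyl member has the lower barrier in electronic energy and in free energy.

How often such an estimate holds was counted on some computed cases of the class; for further cases it may hold less often.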